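Which bonds have to be made and broken in `CS[C:4]1=[C:3](C)[C@:6]2(F)[C:10](=O)[O:5][C@H:11]1[CH:1]=[CH:7]2>>O=[C:10]=[O:5].CS[c:4]1[cH:11][cH:1][cH:7][c:6](F)[c:3]1C`? As drawn, from left to right, this step is a retro-Diels-Alder loss of carbon dioxide from the bicyclic adduct of a 2-pyrone and an alkyne. Two bonds break, C6-C10 and C11-O5, and no two atoms that stood apart become bonded. What is the reactant? It is a bicycle with C6 and C11 at its bridgeheads, joined by three bridges of two atoms each. One bridge is the lactone unit: C10, which carries the carbonyl oxygen and is attached to C6, and the ring oxygen O5, which is attached to C11. The second bridge is the C3-C4 double bond, and the third is the C1-C7 double bond. What sits at the reacting atoms? C6 carries fluorine and C11 a hydrogen. C3, bound to C6, carries a methyl group, and C4, bound to C11, a methylthio group. C1 and C7 each carry a hydrogen. What is new in the products? O5-C10 rises to a double bond, and C10 leaves with both its oxygens as carbon dioxide. The other product holds a new benzene ring, in which C6 now bears only its fluorine and C11 only its hydrogen. The two barriers are taken from the reactant at its lowest located minimum; one level serves throughout, B3LYP-D3(BJ)/def2-SVP in the gas phase, for geometries and harmonic frequencies too; in this class one molecule passes through the saddle point. Zero-point energy is what a molecule's vibrations keep at absolute zero; a barrier takes in its change from starting point to saddle point. This step's barrier: 14.7 kcal/mol in electronic energy, 12.9 kcal/mol with zero-point energy; the correction is -1.8 kcal/mol. 356 steps counted for the class: a median correction of -1.7 kcal/mol, four in five between -1.9 kcal/mol and -1.5 kcal/mol; this step's correction lies inside that range. To estimate a further step of this class, take 1.7 kcal/mol off its electronic barrier and expect to be within 0.2 kcal/mol, as for at least four in five counted steps. For this step the median correction gives 13.0 kcal/mol, the computed barrier 12.9 kcal/mol: a gap of 0.1 kcal/mol, inside the margin.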